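`c1(cc(C(F)(F)F)cc(CO[CH2:2][C@@:5]2([CH2:8][CH2:3][C@H:1]([CH2:7][CH2:9]2)[N:4](C)C)[c:6]2ccccc2)c1)C(F)(F)F`

The part that moves is the carbon ring C1-C3-C8-C5-C9-C7 of this molecule: `c1(cc(C(F)(F)F)cc(CO[CH2:2][C@@:5]2([CH2:8][CH2:3][C@H:1]([CH2:7][CH2:9]2)[N:4](C)C)[c:6]2ccccc2)c1)C(F)(F)F`. What happens here is a cyclohexane ring passing out of its chair. The ring carries a dimethylamino group on C1, while C5 is a quaternary centre bearing the phenyl ring at C6 and the methylene C2, which leads through an ether oxygen to a benzyl group with trifluoromethyl groups at both meta positions. C3 and C7 flank C1, C8 and C9 flank C5, and the two substituted carbons face each other across the ring. A neural network potential named OrbMol v2 supplied the energies and coordinates. In the chair, N4 on C1 is equatorial, C2 on C5 is equatorial and C6 on C5 is axial.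

The forecaster began from the unsubstituted carbon ring and reasoned that torsional strain and eclipsing at the crossing point set the cost of the motion, and that most of this cost would survive here. The dimethylamino group on C1 lay far across the ring from C5 and could stay pseudo-equatorial in the twist-boat, so it was given little weight beyond some crowding of its methyl groups. The main effect was placed at C5, where the axial phenyl ring met the axial hydrogens on C3 and C7, although it could turn its face to ease those contacts. Leaving the chair was taken to splay the phenyl ring away from those hydrogens, relieving some strain both at the crossing point and in the product. The geminal pair at C5 was also mistakenly thought to welcome the slightly wider ring angle that flattening or twisting allows, though such a pair in fact favours a narrower ring angle at its own carbon. The benzyl ether arm was assumed to follow along, perhaps gaining a little dispersion contact with the phenyl ring, but mostly to stay put. The forecaster therefore placed both the barrier and the endpoint a little below the values of the parent ring.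

The potential imitates ωB97M-V with def2-TZVPD. The two minima are a chair and a twist-boat. Gas-phase electronic energy is meant, measured from the first minimum. The computation shows a barrier of 11.5 kcal/mol. The barrier rests on a single starting conformer. The second minimum sits 5.3 kcal/mol above the first. The profile also carries 6.2 kcal/mol for the reverse step. The guess for the barrier, 9.8 kcal/mol, proved 1.7 kcal/mol too low. On the end minus the start the forecaster gave 4.6 kcal/mol, which is 0.7 kcal/mol too low. The ring's puckering amplitude goes from 0.59 Å in the chair to 0.60 Å at the transition state and to 0.79 Å in the twist-boat. Whether this chair is the lower of the two was not computed. Other ways out of this chair, and the other chair, were not computed.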